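`CC(C)C[C@H:7]([CH3:3])[O:9][CH:4]=[O:8]>>CC(C)C[CH:7]=[CH2:3].[O:9]=[CH:4][OH:8]`

`Fc1ccccc1[C@@H:7]([CH3:3])[O:9][CH:4]=[O:8]>>Fc1ccccc1[CH:7]=[CH2:3].[O:9]=[CH:4][OH:8]`

The pair shown is made of two reactions of a single class: from left to right as drawn, an ester pyrolysis (syn elimination of an acid from a carboxylic or carbonic ester) each time.

Each left-hand side is a single molecule, a formate ester of a secondary alcohol: C7 carries O9, O9 is bonded to the formyl carbon C4, C4 also carries O8, and the methyl carbon C3 on C7 holds H3. Each right-hand side consists of two molecules: an alkene whose doubly bonded carbons are C3 and C7, and formic acid, with O9 as its carbonyl oxygen and the former H3 on O8. In both reactions H3-O8 forms, while H3-C3 and C7-O9 break. C3-C7 rises to a double bond, O9-C4 rises to a double bond, and C4-O8 drops to a single bond. The one group changed is the remaining carbon substituent on C7, an atom whose bonds change. In the isobutyl member it is bonded to C7 through its methylene carbon, and the branching carbon stands next to that methylene. In the 2-fluorophenyl member it is a six-membered ring bonded to C7 through a ring carbon, with the fluorine on the adjacent ring carbon. On the left-hand side the group stands on the ester carbon C7. On the right-hand side it stands on C7 as an alkene carbon, and formic acid holds no part of it.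

A difference of 1.0 kcal/mol or less is too close to call; above that, the lower reaction energy is the more negative or less positive one; only the medium changes; the reaction energies stay electronic and at B3LYP-D3(BJ)/def2-SVP; a reaction energy is, for both members, the difference between the separate, relaxed molecules of the two sides, left-hand side subtracted from right-hand side; the structures of reactants and products were optimised once, in the gas phase, and both media use them. The isobutyl member has a reaction energy of 23.8 kcal/mol in the gas phase, the 2-fluorophenyl member one of 19.6 kcal/mol; the two differ by 4.2 kcal/mol, with the 2-fluorophenyl member the lower. Taken in a conductor-like polarizable continuum model of acetonitrile, the reaction energy is 20.9 kcal/mol in the isobutyl member's case and 16.1 kcal/mol in the 2-fluorophenyl member's; the two differ by 4.8 kcal/mol, with the 2-fluorophenyl member the lower. The difference, the 2-fluorophenyl member's reaction energy less the isobutyl member's, is what a formal exchange would cost or give: the 2-fluorophenyl member's reaction forwards together with the isobutyl member's backwards. From the gas phase to the conductor-like model of acetonitrile, -2.9 kcal/mol is the shift of the isobutyl member's reaction energy and -3.5 kcal/mol that of the 2-fluorophenyl member's; that takes the difference from -4.2 kcal/mol to -4.8 kcal/mol: a change of 0.6 kcal/mol. For 156 pairs from 168 reactions of the class, this change of medium shifts a reaction energy by 2.9 kcal/mol and the difference within a pair by 0.3 kcal/mol, median sizes; in eight pairs out of ten the difference changes by at most 0.6 kcal/mol; of 87 pairs with a lower member in the gas phase, that member is still the lower in the conductor-like model of acetonitrile in 75, the other one in none, and the call is too close in 12; this pair is part of that count. In the case of one more pair from this class, estimate the difference in the conductor-like model of acetonitrile by the one in the gas phase; eight times out of ten the two lie within 0.6 kcal/mol; the ranking is kept in 75 of 87 ranked pairs; single reaction energies are shifted at least twice as much, 2.9 kcal/mol against 0.3 kcal/mol in the median; what is measured is the change of medium, not the error of the continuum model. This pair: a change of 0.6 kcal/mol in the difference, within the 0.6 kcal/mol that covers eight pairs in ten; the 2-fluorophenyl member stays the lower member, in the gas phase and in the conductor-like model of acetonitrile.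

How often such an estimate holds was counted on some computed cases of the class; for further cases it may hold less often.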